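Bonds to make and break in `O=[N+]([O-])c1cccc(C[CH2:5][C:4](=O)[CH:3]=[N+:7]=[N-:6])c1>>[N:6]#[N:7].O=[N+]([O-])c1cccc(C[CH2:5][CH:3]=[C:4]=O)c1`: C5-C3 forms, C5-C4 breaks, C3-N7 breaks. The step drawn here, read from left to right, is a Wolff rearrangement. The reactant is an alpha-diazo ketone on an open chain. C4 is the carbonyl carbon, double-bonded to its oxygen, and it has two carbon neighbours, C3 on one side and C5 on the other. C3 carries one hydrogen and the diazo group, with N7 bonded to C3 and N6 at the end. As drawn, C3-N7 and N7-N6 are both double bonds, N7 has the formal plus charge and N6 the formal minus charge. C5 is a methylene carbon. Its other neighbour is a second methylene carbon, unlabelled, which joins the chain to a benzene ring, and that ring bears a nitro group meta to the chain. Two molecules stand on the product side. One is dinitrogen: N7-N6 is drawn triple there, and neither N6 nor N7 has a formal charge. The other is a ketene: C4-C3 rises to a double bond, C4 has two double bonds, one to C3 and one to its oxygen, and C3 bears its hydrogen and the new bond to C5. Gas phase, electronic energies, barriers from the reactant at its lowest located minimum; the geometries come from B3LYP-D3(BJ)/def2-SVP. The barrier of this step: 38.9 kcal/mol at M06-2X/def2-TZVP; 35.1 kcal/mol at ωB97M-V/def2-TZVP; the move, -3.8 kcal/mol. In its class the 110 steps computed alike have a median move of -4.0 kcal/mol; the middle eight tenths reach from -4.3 kcal/mol to -3.7 kcal/mol: this step lies inside that span. The class's median added to the barrier at M06-2X/def2-TZVP estimates the barrier at ωB97M-V/def2-TZVP for a next step computed alike, 0.3 kcal/mol being the allowance: no fewer than eight of ten counted steps lay within the allowance. Left as it stands, this step's 38.9 kcal/mol at M06-2X/def2-TZVP lies 3.8 kcal/mol from its barrier at ωB97M-V/def2-TZVP; the sum comes to 34.9 kcal/mol with the median, 0.2 kcal/mol away: within the allowance. This step belongs to the 110 steps counted.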